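A: Start from the drawing of `C[C:5]1=[N:6][C:7](=O)[NH:8][CH2:2][N:1]1C`. It is a six-membered ring. C2 is a methylene carbon that sits between two nitrogens, N8 and N1. N8 carries a hydrogen, N1 carries a methyl group. C7 is the carbonyl carbon, joined to N8 on one side and to N6 on the other. C5 bears a methyl group and links N6 with N1.

B: And the products?

A: `[CH2:2]=[NH:8]` and `C/[N:1]=[C:5](/C)[N:6]=[C:7]=O`. Two ring bonds go: N8-C7 breaks and C2-N1 breaks. The small fragment keeps C2 and N8, and C2-N8 rises to a double bond. In the chain fragment C7-N6 rises to a double bond, C5-N6 drops to a single bond, and N1-C5 rises to a double bond. All six reacting atoms lie in the ring itself.

B: What would one guess from that alone?

A: A forecaster who saw only the structures reasoned that the lone pair on N8 could push toward C2 as C2-N1 stretches. It reasoned that the electrons left on N1 could spread over the chain up to the carbonyl oxygen. The forecaster thought that N8-C7 would loosen only once N6 had begun to feed density into C7. It therefore expected C2-N1 to go ahead of N8-C7, and it expected the second cleavage to form a stage of its own behind a single saddle point.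

B: And the position of the saddle point?

A: The forecaster argued that trading two sigma bonds for two pi bonds should cost energy, and it inferred that the transition state would be late. It also expected the dipolar stabilisation to reduce the barrier but to leave a real cost.

B: Conventions before any number, please.

A: For the energies, barriers are counted from the minimum at the reactant end of the path; unless something else is named they are given in electronic energy, in the gas phase, at B3LYP-D3(BJ)/def2-SVP. For the bonds, by bond order is meant the Wiberg bond order in the IAO basis, by charge the IAO charge.

B: Where do the two breaking bonds stand at the start of the stretch?

A: The calculation gives them there as follows: 1% into the stretch of the path in which the bonds change, the electronic energy at B3LYP-D3(BJ)/def2-SVP in the gas phase stands at 29.9 kcal/mol above the minimum at the reactant end of the path; N8-C7 is 1.44 Å long (bond order 0.99), C2-N1 is 1.47 Å long (0.98).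

B: Then look at the other end, and at the same two bonds.

A: There, 99% into that stretch the energy stands at 42.6 kcal/mol; N8-C7 is 2.24 Å long (bond order 0.12), C2-N1 is 2.87 Å long (0.02).

B: Where is the top between these two?

A: By the calculation, the transition state lies at 61% of the stretch of the path in which the bonds change. On that position: the blind forecast that the transition state would be late does not hold: judged by how far the bond changes have come, the transition state is central.

B: How high is it?

A: The calculation gives a barrier of 57.0 kcal/mol in electronic energy above the minimum at the reactant end of the path at B3LYP-D3(BJ)/def2-SVP in the gas phase. Single points on the same geometries give a barrier of 59.4 kcal/mol in electronic energy above the minimum at the reactant end of the path at ωB97M-V/def2-TZVP//B3LYP-D3(BJ)/def2-SVP in the gas phase.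

B: And the estimate?

A: On the height: the blind forecast of 38.0 kcal/mol for the barrier in electronic energy above the minimum at the reactant end of the path at B3LYP-D3(BJ)/def2-SVP in the gas phase came out 19.0 kcal/mol too low.

B: Now the sequence of the two cleavages.

A: The calculation finds that C2-N1 is half changed at 52% of the stretch of the path in which the bonds change, and that N8-C7 is half changed at 74% of that stretch. On the sequence: the blind forecast that C2-N1 would change before N8-C7 along the path holds: along the path C2-N1 changes before N8-C7.

B: Does that gap split the path?

A: On the shape of the path: the forecast that the path would run in two stages does not hold: the path runs in one stage.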